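`N#C[C:9]1(C#N)[CH2:1][N:3]1c1ccc(-c2ccc(Cl)cc2)cc1`

A: The reactant holds a three-membered ring of one nitrogen and two carbons. C9 carries two cyano groups, C1 is a methylene with its two hydrogens, and N3 carries a phenyl ring that itself bears a chlorophenyl group. The step as drawn is `N#C[C:9]1(C#N)[CH2:1][N:3]1c1ccc(-c2ccc(Cl)cc2)cc1>>N#C[C-:9](C#N)[N+:3](c1ccc(-c2ccc(Cl)cc2)cc1)=[CH2:1]`.

B: Read the two sides for me, then.

A: C9-C1 breaks. N3-C1 rises to a double bond. The right side draws a formal positive charge on N3 and a formal negative charge on C9, and the two cyano groups stay on C9. On the left C9 is bonded to C1, N3 and the two cyano carbons; on the right it keeps N3 and the two cyano carbons.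

B: I count no new bond between atoms that were apart on the left, and the aryl group stays on N3. N3 is bonded to C1, C9 and the aryl ring on both sides. The ring is gone on the right, and the chain runs C1, N3, C9.

A: That is the whole drawing.

A: The step drawn here, read from left to right, is a ring opening of an aziridine to an azomethine ylide.

B: Then give me the ground rules for the numbers.

A: What follows is electronic energy at B3LYP-D3(BJ)/def2-SVP in the gas phase wherever nothing else is named, with each barrier counted from the minimum at the reactant end of the path. Throughout, by bond order is meant the Wiberg bond order in the IAO basis, by charge the IAO charge. The path runs in one stage.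

B: Take the breaking bond, C9-C1. How long is it, and what is its bond order, at a point near the start of the stretch?

A: 6% into the stretch of the path in which the bonds change, the electronic energy at B3LYP-D3(BJ)/def2-SVP in the gas phase stands at 9.7 kcal/mol above the minimum at the reactant end of the path; C9-C1 is 1.62 Å long (bond order 0.85).

B: Stay with C9-C1. Where along the stretch has it reached the midpoint of its change?

A: C9-C1 reaches half of its change at 58% of the stretch of the path in which the bonds change.

B: Where does the transition state lie?

A: The transition state comes at 63% of that stretch. Judged by how far the bond changes have come, the transition state is central.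

B: How high is the barrier to get there?

A: In the calculation, the path has a barrier in electronic energy above the minimum at the reactant end of the path at B3LYP-D3(BJ)/def2-SVP in the gas phase that comes to 24.2 kcal/mol. Beside it stands a barrier in electronic energy above the minimum at the reactant end of the path at ωB97M-V/def2-TZVP//B3LYP-D3(BJ)/def2-SVP in the gas phase that comes to 32.3 kcal/mol.

B: Now C9-C1 once more, on the other side of the saddle point. How long is it there, and what is its bond order?

A: 75% into the stretch of the path in which the bonds change, the electronic energy at B3LYP-D3(BJ)/def2-SVP in the gas phase stands at 23.4 kcal/mol above the minimum at the reactant end of the path; C9-C1 is 2.07 Å long (bond order 0.42). At 75% of that stretch the path is not yet at its end: the energy there lies 25.0 kcal/mol above the minimum at the product end of the path. The calculation gives a reaction energy of -1.6 kcal/mol in electronic energy between the minima at the two ends of the path at B3LYP-D3(BJ)/def2-SVP in the gas phase. This step's reaction energy is better taken from ωB97M-V/def2-TZVP, which on the same geometries gives +6.5 kcal/mol. In electronic energy the step is therefore uphill, not downhill.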